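Acetic acid, `C[C:7](O)=[O:1]`, carries a methyl group and a hydroxyl group on its carbonyl carbon C7, and the doubly bonded oxygen there is O1. The imine `C/[N:4]=[CH:9]/C` has a methyl group on its nitrogen N4, and its carbon C9 bears a methyl group and one hydrogen. The step as drawn is `C[C:7](O)=[O:1].C/[N:4]=[CH:9]/C>>C[N:4]1[C:7](C)(O)[O:1][CH:9]1C`. In this step a carbon-nitrogen bond forms, a carbon-oxygen bond forms, a carbon-nitrogen double bond becomes a single bond and a carbon-oxygen double bond becomes a single bond; the steps of its class, steps that start from two molecules, taken from a public data set and computed anew, all share this pattern of bonds between the same elements. The sorting looks at the changing bonds and at which of them share an atom, at nothing beyond in the molecules; the members hold up to 9 non-hydrogen atoms.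

Both molecules bring a double bond to the step, C7-O1 in the acid and C9-N4 in the imine. Nitrogen N4 of the imine attaches to the carbonyl carbon C7 of the acid: N4-C7 forms as a new bond. The carbonyl oxygen O1 attaches to the imine carbon C9 in the same step, and C9-O1 forms. C7-O1 drops to a single bond and C9-N4 drops to a single bond. At the saddle point these reacting atoms form a ring of four atoms. The new thing in the product `C[N:4]1[C:7](C)(O)[O:1][CH:9]1C` is a four-membered ring in which nitrogen and oxygen stand opposite each other. C7 now bears N4, O1, its methyl group and its hydroxyl group, and C9 bears N4, O1, its methyl group and its hydrogen. N4 bears C7, C9 and its methyl group, and O1 bears C7 and C9.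

On geometries from B3LYP-D3(BJ)/def2-SVP throughout: electronic energies in the gas phase, with barriers from the separated molecules. This step's barrier is 55.5 kcal/mol at M06-2X/def2-TZVP and 53.9 kcal/mol at ωB97M-V/def2-TZVP: it moves by -1.6 kcal/mol. The class's own record, 88 steps computed alike: a median move of -1.5 kcal/mol, eight of ten from -2.3 kcal/mol to -0.9 kcal/mol: this step lies inside that span. For a next step of this class computed alike, add the class's median to its barrier at M06-2X/def2-TZVP and allow 0.8 kcal/mol either way for the barrier at ωB97M-V/def2-TZVP: it held in eight of ten or more of these steps. With nothing added this step's barriers at M06-2X/def2-TZVP and at ωB97M-V/def2-TZVP lie 1.6 kcal/mol apart; the sum with the median, 54.0 kcal/mol, is 0.1 kcal/mol off, within the allowance. This step belongs to the 88 steps counted.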